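`[CuH:3]<-1<-2(<-[P](c3ccccc3[P]1(C)C)(C)C)<-[CH2:1]=[CH:2]2[C@](Cl)(CCC=C(C)C)CBr`

Both sides of the step keep the chelate ring on Cu3 and the fully substituted stereocentre on C2, which carries chlorine, a bromomethyl group and a chain ending in a trisubstituted alkene. The step is drawn as `[CuH:3]<-1<-2(<-[P](c3ccccc3[P]1(C)C)(C)C)<-[CH2:1]=[CH:2]2[C@](Cl)(CCC=C(C)C)CBr>>[Cu:3]<-1(<-[P](C)(C)c2ccccc2[P]1(C)C)[CH2:1][CH2:2][C@](Cl)(CCC=C(C)C)CBr`. In kind, the step is an insertion of an alkene into a copper-hydrogen bond that leaves copper on the end carbon. The ligands on Cu3 at the start include bis(dimethylphosphino)benzene, and its phosphorus atoms stay bonded to Cu3 throughout. At the start the metal also holds H3 and the alkene C1-C2 side-on. C1 is a terminal methylene carbon, and C2 bears a hydrogen and the stereocentre. In the drawing C2-H3 forms while Cu3-H3 and Cu3-C2 break. At the end Cu3 carries the chelate and C1, now a carbon of a saturated alkyl chain, and C2 is a methylene carbon. The alkene at the end of the side chain and both carbon-halogen bonds appear unchanged in the drawing.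

Which carbon of the alkene takes H3? The drawing fixed the direction of addition, the calculation did not choose it, and the direction with Cu3 on C2 is not covered here. Does the hydride reach the alkene before anything else in the molecule? Whether the hydride would take another group of the molecule first was not examined. Which spin state describes the copper complex along the path? All three points were calculated as singlets. The source of both energies and geometries is OrbMol v2, a neural network potential; it was trained to reproduce ωB97M-V/def2-TZVPD, and a small network, taught at that level on copper hydride insertions that leave copper on the inner carbon and on like steps at other metals, but on none that leave copper on the end carbon, corrected both geometries and energies.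

How does the shape around the metal respond on the way to the saddle point? At the start Cu3-H3 is 1.58 Å, at the saddle point 1.60 Å, and at the start Cu3-C2 is 2.13 Å, at the saddle point 2.10 Å. How far along is the transfer of H3 there, and what happens to the bond between the alkene carbons? C2-H3 is 1.66 Å in the transition structure, and at the start C2-C1 is 1.37 Å, at the saddle point 1.42 Å. Bond lengths at the end are not given, as too few were checked.

What does the step cost, and what does it return? Barriers count from the starting form, in gas-phase electronic energy. The energy profile opens with a climb of 11.0 kcal/mol to the saddle point. The barrier is that of a single starting conformer. The step ends 10.2 kcal/mol below its start, and the profile gives 21.2 kcal/mol for the reverse step. Zero-point energy is not part of the electronic energies, while a hydrogen moves in this step.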